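Notes to self on the step `C/[CH:6]=[CH:3]\N.[H]/N=[C:4](\C)[NH2:1]>>[H]/N=[C:4](\C)[CH:3](N)[CH:6](C)[NH2:1]`. Start with what the drawing shows. In `C/[CH:6]=[CH:3]\N` the alkene carbon C6 carries a methyl group and the other alkene carbon, C3, carries an amino group. In `[H]/N=[C:4](\C)[NH2:1]` the carbon C4 holds three things: a methyl group, the imine nitrogen with its hydrogen, and the amino nitrogen N1.

Now the product, `[H]/N=[C:4](\C)[CH:3](N)[CH:6](C)[NH2:1]`. C4 keeps its methyl group and its imine nitrogen, and it is now attached to C3. N1 has left C4 and is attached to C6. So two bonds form and one breaks. C4-C3 forms. N1-C6 forms. C4-N1 breaks. C3-C6 drops to a single bond. Put in words, the alkene has been inserted between the amidine carbon and its amino nitrogen.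

At the saddle point the reacting atoms N1, C4, C3 and C6 form a ring of four atoms. The saddle point and the minima on both sides were optimised at B3LYP-D3(BJ)/def2-SVP; the remaining levels are single points on those geometries.

Questions to keep open while reading the numbers. How high is the barrier for this four-atom exchange? How does the number differ from level to level? What does the dispersion term contribute?

Convention for everything below: energies are given in electronic energy at B3LYP-D3(BJ)/def2-SVP in the gas phase, unless something else is named, and a barrier is counted from the separated molecules.

For the geometry's own level the calculation finds a barrier in electronic energy above the separated molecules at B3LYP-D3(BJ)/def2-SVP in the gas phase that comes to 54.8 kcal/mol. Same name, dispersion term left off: here the single points yield a barrier in electronic energy above the separated molecules at B3LYP/def2-SVP//B3LYP-D3(BJ)/def2-SVP in the gas phase that comes to 62.1 kcal/mol. On the dispersion question, at B3LYP-D3(BJ)/def2-SVP, in electronic energy, the D3(BJ) dispersion term lowers the barrier, counted from the separated molecules, by 7.2 kcal/mol.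

Next on my list come the two levels with the other basis set. One of them has a barrier in electronic energy above the separated molecules at M06-2X/def2-TZVP//B3LYP-D3(BJ)/def2-SVP in the gas phase that comes to 60.1 kcal/mol. Against the starting level, in electronic energy in the gas phase, the change from B3LYP-D3(BJ)/def2-SVP to M06-2X/def2-TZVP//B3LYP-D3(BJ)/def2-SVP raises the barrier, counted from the separated molecules, by 5.3 kcal/mol. The remaining level comes out with a barrier in electronic energy above the separated molecules at ωB97M-V/def2-TZVP//B3LYP-D3(BJ)/def2-SVP in the gas phase that comes to 59.0 kcal/mol. For this one, in electronic energy in the gas phase, the change from B3LYP-D3(BJ)/def2-SVP to ωB97M-V/def2-TZVP//B3LYP-D3(BJ)/def2-SVP raises the barrier, counted from the separated molecules, by 4.2 kcal/mol.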